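Which end of the nitrile ylide bonds to which carbon of the ring alkene, and how high is the barrier each way?

Good question, and it is best to start with what the drawings show. The two molecules are `C[C:5]#[N+:6][CH2-:1]` and `FC(F)[C:3]1=[CH:8]CCCC1`. In the ylide, the methylene end C1 carries a formal negative charge and is bonded to N6, which carries a formal positive charge. N6 is triple-bonded to C5, and C5 bears a methyl group. In the alkene, C3 and C8 share the double bond, and both belong to the six-membered ring. C3 bears the difluoromethyl group and has no hydrogen, while C8 bears one hydrogen.

Each end of the ylide must find a carbon of that double bond, and there are two ways to pair them. Either way two bonds form, and C3-C8 drops to a single bond. One way is `C[C:5]#[N+:6][CH2-:1].FC(F)[C:3]1=[CH:8]CCCC1>>C[C:5]1=[N:6][CH2:1][C@H:8]2CCCC[C@@:3]12C(F)F`: C5-C3 forms and C1-C8 forms, giving `CC1=NC[C@H]2CCCC[C@@]12C(F)F`. Its name from here on is the difluoromethyl-bearing carbon at substituted carbon path. The other way is `C[C:5]#[N+:6][CH2-:1].FC(F)[C:3]1=[CH:8]CCCC1>>C[C:5]1=[N:6][CH2:1][C@:3]2(C(F)F)CCCC[C@H:8]12`: C5-C8 forms and C1-C3 forms, giving `CC1=NC[C@]2(C(F)F)CCCC[C@H]12`. Its name is the difluoromethyl-bearing carbon at unsubstituted carbon path. Keep those two names in mind: every number below carries one. Each product holds a new five-membered ring fused to the six-membered ring, with a carbon-nitrogen double bond in the new ring.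

Before any numbers, the forecaster reasoned from the structures alone. The forecaster reasoned that C1 would be the nucleophilic end of the ylide, which is probably mistaken: in a simple nitrile ylide that end is usually the nitrile carbon, here C5. From that probably mistaken premise, it reasoned that C5 would be the electrophilic end. The forecaster thought that the difluoromethyl group would be an inductive acceptor and polarize the double bond; it reasoned that the empty orbital would have its larger lobe on C8. On the forecaster's picture of the ylide, the route with C1 at C8 should place the main early bond where overlap and charge matching would be best. The route with C5 at C3 should also build the quaternary center from the slender end of the ylide. The other route should, on that same picture, mismatch the orbital polarization, and it should push the hydrogens of C1 into the difluoromethyl group. The forecaster expected that the difluoromethyl-bearing carbon at substituted carbon path would have the lower barrier.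

Unless something else is named, barriers are counted from the separated molecules and given in electronic energy, in the gas phase, at ωB97M-V/def2-TZVP//B3LYP-D3(BJ)/def2-SVP. The blind forecast that the difluoromethyl-bearing carbon at substituted carbon path would have the lower barrier does not hold: the barrier in electronic energy above the separated molecules at ωB97M-V/def2-TZVP//B3LYP-D3(BJ)/def2-SVP in the gas phase on the difluoromethyl-bearing carbon at substituted carbon path, 7.6 kcal/mol, and that on the difluoromethyl-bearing carbon at unsubstituted carbon path, 8.6 kcal/mol, are about the same.

The gap between the two deserves a plain statement of its own: the barrier in electronic energy above the separated molecules at ωB97M-V/def2-TZVP//B3LYP-D3(BJ)/def2-SVP in the gas phase of the difluoromethyl-bearing carbon at unsubstituted carbon path and that of the difluoromethyl-bearing carbon at substituted carbon path lie 0.9 kcal/mol apart, which counts as about the same. The difluoromethyl-bearing carbon at substituted carbon path and the difluoromethyl-bearing carbon at unsubstituted carbon path lie too close to name a winner.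

Now for the walk up to each transition state, where the two forming bonds are the things to watch. Bond orders are Wiberg bond orders in the IAO basis, at B3LYP-D3(BJ)/def2-SVP. Take the route that joins C5 to C3 and C1 to C8. On this route, C5-C3 stands at 25% of its change in bond order at the transition state of the difluoromethyl-bearing carbon at substituted carbon path, and C1-C8 stands at 26% of its change in bond order. Comparing the pair directly, at the transition state of the difluoromethyl-bearing carbon at substituted carbon path, C1-C8 and C5-C3 are about equally far along.

Turn now to the route that joins C5 to C8 and C1 to C3. Here C5-C8 stands at 26% of its change in bond order at the transition state of the difluoromethyl-bearing carbon at unsubstituted carbon path, and C1-C3 stands at 23% of its change in bond order. For this pair, at the transition state of the difluoromethyl-bearing carbon at unsubstituted carbon path, C5-C8 and C1-C3 are about equally far along.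

As for where the saddle points stand on their paths, the transition state is early in both paths. Setting the two side by side, the two paths are about the same in the mean share of their change in bond order that the two forming bonds have made and the synchronicity, all at the transition state.

Two comparisons remain, and you can read each for yourself. Look at the product side of each path. The reaction energy in electronic energy between the separate, relaxed molecules of the two sides at ωB97M-V/def2-TZVP//B3LYP-D3(BJ)/def2-SVP in the gas phase on the difluoromethyl-bearing carbon at substituted carbon path, -75.2 kcal/mol, is higher than that on the difluoromethyl-bearing carbon at unsubstituted carbon path, -76.8 kcal/mol. One more pair of barriers completes the view of the two routes. The barrier in electronic energy above the separated molecules at B3LYP-D3(BJ)/def2-SVP in the gas phase on the difluoromethyl-bearing carbon at unsubstituted carbon path, 4.9 kcal/mol, is higher than that on the difluoromethyl-bearing carbon at substituted carbon path, 3.8 kcal/mol.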